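The reactant `[H]/N=[C:5](/[CH:7]=[CH:9]\C)[N:6](C)C` carries two nitrogen atoms on one carbon. C5 is doubly bonded to an imine nitrogen that bears a hydrogen, and it is singly bonded to N6, the nitrogen of a dimethylamino group. C5 is also joined to C7, and C7 is doubly bonded to C9, which carries a methyl group that stands on the same side of the double bond as C5. In the product `C[CH:9]([CH:7]=[C:5]=N)[N:6](C)C` the dimethylamino group sits on C9, and C5 stands in the middle of a cumulated unit between C7 and the imine nitrogen. With labels the step is `[H]/N=[C:5](/[CH:7]=[CH:9]\C)[N:6](C)C>>C[CH:9]([CH:7]=[C:5]=N)[N:6](C)C`. The bond N6-C9 forms and the bond N6-C5 breaks. C7-C9 drops to a single bond, and C5-C7 rises to a double bond. The reacting atoms N6, C5, C7 and C9 form a ring of four atoms at the transition state.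

From the structures alone the forecaster reasoned that the lone pair of the dimethylamino group is conjugated into the imine, so that the bond to be cleaved should be hard to give up. The forecaster judged the cumulated product to be less stable than the conjugated reactant, and it reasoned that the saddle point should therefore sit late and look like the product. The cleavage at C5 was expected to run ahead of the bonding at C9, because the forecaster thought that the imine nitrogen could support electron deficiency at C5. Bonding at C9 should in the forecaster's view become favourable only once that carbon had acquired cationic character. The forecaster pictured one concerted stage, expected to have no plateau on the way. Loss of conjugation, a tight four-atom contact and an unfavourable product should in its view make the barrier high.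

Two conventions come before the numbers. For the energies, unless something else is named, an energy here is an electronic energy at B3LYP-D3(BJ)/def2-SVP in the gas phase, and a barrier is counted from the minimum at the reactant end of the path. For the bonds, bond orders are Wiberg bond orders in the IAO basis.

The thing to look at near the reactant end is how N6 stands between its two carbon partners: 1% into the stretch of the path in which the bonds change, the electronic energy at B3LYP-D3(BJ)/def2-SVP in the gas phase stands at 17.9 kcal/mol above the minimum at the reactant end of the path; N6-C9 is 2.66 Å long (bond order 0.01), N6-C5 is 1.43 Å long (1.00). The next question is the height of the top of the path. The calculation finds a 59.9 kcal/mol barrier in electronic energy above the minimum at the reactant end of the path at B3LYP-D3(BJ)/def2-SVP in the gas phase. A single-point energy on the same geometries yields a 59.9 kcal/mol barrier in electronic energy above the minimum at the reactant end of the path at ωB97M-V/def2-TZVP//B3LYP-D3(BJ)/def2-SVP in the gas phase. On the height, the blind forecast of 45.0 kcal/mol for the barrier in electronic energy above the minimum at the reactant end of the path at B3LYP-D3(BJ)/def2-SVP in the gas phase lies 14.9 kcal/mol under the calculated value.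

Where on the path does this top lie? In the calculation, the transition state lies at 43% of the stretch of the path in which the bonds change. The blind forecast that the transition state would be late does not hold: judged by how far the bond changes have come, the transition state is early.

Which of the two bonds of N6 has come further there? The bond orders answer that at the transition state, N6-C9 is further along than N6-C5. Over the whole stretch, N6-C9 is half changed at 42% of the stretch of the path in which the bonds change, while N6-C5 is half changed at 72% of that stretch. As for the sequence, the blind forecast that N6-C5 would change before N6-C9 along the path does not hold: along the path N6-C9 changes before N6-C5. Concerning the course of the path, the forecast that the path would run in one stage does not hold: the path runs in two stages through a single transition state, with no minimum between them.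

What remains is the same pair of contacts of N6 at the product end: 99% into the stretch of the path in which the bonds change, the electronic energy at B3LYP-D3(BJ)/def2-SVP in the gas phase stands at 29.7 kcal/mol above the minimum at the reactant end of the path; N6-C9 is 1.47 Å long (bond order 0.96), N6-C5 is 2.28 Å long (0.08).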